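Both molecules, the benzyl member `CC[C:3](=O)[O:4]/[C:2](C)=[N:9]/Cc1ccccc1` and the 1,3-dioxolan-2-yl member `CC[C:3](=O)[O:4]/[C:2](C)=[N:9]/C1OCCO1`, carry a propanoyl group on O4, and the carbonyl carbon of that group is C3. O4 is also bound to C2, which bears a methyl group and a double bond to N9. The two differ only in the group on N9. In the benzyl member that group is a methylene joined to a phenyl ring. The 1,3-dioxolan-2-yl group is a ring of five atoms, attached through the carbon that stands between its two oxygens.

The step as drawn is `CC[C:3](=O)[O:4]/[C:2](C)=[N:9]/Cc1ccccc1>>CC[C:3](=O)[N:9](Cc1ccccc1)[C:2](C)=[O:4]`, and the other member undergoes the same change. N9-C3 forms and O4-C3 breaks, so the propanoyl group passes from oxygen to nitrogen, while C2-O4 rises to a double bond and C2-N9 drops to a single bond. The varied group sits directly on N9, the atom at which the new bond forms.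

From the structures alone, the forecaster reasoned that the push of the lone pair on N9 into the carbonyl at C3 would be the rate-limiting event. It reasoned that anything draining electron density from N9 would make that push harder. The carbon flanked by two oxygens was expected to withdraw electrons strongly through the bonds, and the forecaster thought that the lone pair would also leak into the antibonding orbitals of the neighbouring carbon-oxygen bonds. That delocalization would be lost once the lone pair had to commit to the new bond to C3. The benzyl group should be close to neutral electronically, with its methylene insulating the ring. The forecaster concluded that the benzyl member would have the lower barrier, with a gap dominated by the inductive deactivation of N9.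

The level is ωB97M-V/def2-TZVP//B3LYP-D3(BJ)/def2-SVP in the gas phase, the energies are given in electronic energy and a barrier is counted from the reactant at its lowest located minimum, unless something else is named. The blind forecast that the benzyl member would have the lower barrier does not hold: the barrier in electronic energy above the reactant at its lowest located minimum at ωB97M-V/def2-TZVP//B3LYP-D3(BJ)/def2-SVP in the gas phase for the benzyl member, 18.9 kcal/mol, is higher than that for the 1,3-dioxolan-2-yl member, 17.2 kcal/mol. Turning to the size of the gap, the blind forecast of 2.5 kcal/mol for the gap by which the benzyl member would lie below the other, both barriers taken in electronic energy above the reactant at its lowest located minimum at ωB97M-V/def2-TZVP//B3LYP-D3(BJ)/def2-SVP in the gas phase, came out 4.2 kcal/mol too large. From one member to the other, the barrier in electronic energy above the reactant at its lowest located minimum at ωB97M-V/def2-TZVP//B3LYP-D3(BJ)/def2-SVP in the gas phase of the 1,3-dioxolan-2-yl member lies 1.7 kcal/mol below that of the benzyl member.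

Next come the two transition states, with the atom that carries the change in view. Bond orders are Wiberg bond orders in the IAO basis and charges are IAO charges, at B3LYP-D3(BJ)/def2-SVP. In the calculation, the transition state is central in both members. For the forming bond and the breaking bond, the two members are about the same in the N9-C3 distance, the O4-C3 distance, the charge on O4 and the charge on C3, all at the transition state. The atom that bears the varied group is N9, and there the charge on N9 at the transition state of the benzyl member, -0.30 e, is more positive than that at the transition state of the 1,3-dioxolan-2-yl member, -0.35 e. Over the step from start to end, the reaction energy in electronic energy between the reactant and the product, each at its lowest located minimum at ωB97M-V/def2-TZVP//B3LYP-D3(BJ)/def2-SVP in the gas phase for the 1,3-dioxolan-2-yl member, -11.8 kcal/mol, is higher than that for the benzyl member, -16.0 kcal/mol. Finally, the barrier in electronic energy above the reactant at its lowest located minimum at B3LYP-D3(BJ)/def2-SVP in the gas phase for the benzyl member, 17.3 kcal/mol, is higher than that for the 1,3-dioxolan-2-yl member, 14.8 kcal/mol.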